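What happens to the barriers of the two reactions below on the way from electronic energy to free energy?

`C=C1N(C)[C:12]1=[O:9]` and `[H][H]` are the starting structures of the first reaction. `C=[CH:8][O:2]C` and `CC[N:5]=[O:3]` are the starting structures of the second reaction.

The ring compound of the first reaction is built on a three-membered ring of two carbon atoms and one nitrogen atom. The ring nitrogen carries a methyl group. One ring carbon, C12, is bonded to that nitrogen and carries O9 by a double bond, which makes it a carbonyl group within the ring. The other ring carbon carries a methylene end by a double bond outside the ring. Its partner is the hydrogen molecule, in which Ha is bonded to Hb and to nothing else.

`C=C1N(C)[CH:12]1[OH:9]` is the product of the first reaction. The carbonyl group is gone, and so is the hydrogen molecule. In their place C12 bears a hydrogen atom, Hb, and a hydroxyl group made of O9 and Ha. Across this step C12-Hb forms, O9-Ha forms and Ha-Hb breaks. C12-O9 drops to a single bond. The three-membered ring, the methyl group on nitrogen and the methylene end stand in the product just as they stood at the start. The reacting atoms C12, O9, Ha and Hb form a ring of four atoms at the transition state.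

The ether of the second reaction has O2 as its central atom. O2 carries a methyl group on one side and a vinyl group on the other, and C8 is the vinyl carbon bonded to O2. Its partner is a nitroso compound: N5 carries an ethyl group and is bonded to O3 by a double bond.

`C=[CH:8][O:3][N:5](CC)[O:2]C` is the product of the second reaction. N5 now carries three groups: the ethyl group, O3 and O2. O3 is bonded to C8, and C8 keeps the double bond of the vinyl group. O2 keeps its methyl group. Across this step N5-O2 forms, O3-C8 forms and C8-O2 breaks. N5-O3 drops to a single bond. The vinyl group has thus moved from O2 to O3, and the methoxy group has moved onto N5. What stands at the end that did not stand at the start is a chain of three heteroatoms, with nitrogen between two oxygen atoms. The reacting atoms C8, O2, N5 and O3 form a ring of four atoms at the transition state.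

Side by side, the drawings share a plan. Each reaction has two bonds that form and one that breaks, and in each a double bond to oxygen ends as a single bond. The carbon-carbon double bonds, the methylene end in one and the vinyl group in the other, take no part in either. The drawings part in much else. The first reaction carries a three-membered ring from start to end, while the second reaction shows no ring in any drawn structure. The atom that takes up a new bond at the changing double bond is a carbon in the first reaction and a nitrogen in the second reaction. The bond that breaks joins two hydrogen atoms in the first reaction and a carbon atom to an oxygen atom in the second reaction.

In the drawings, one or more of the bonds that form or break in the first reaction end at a hydrogen atom, in the second reaction none does; both start from two molecules and end as one; the two are paired because their electronic barriers lie within 5.0 kcal/mol, their heavy atoms within three, they share no molecule and are not of one class.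

Each barrier is counted from the separated molecules; all stand at ωB97M-V/def2-TZVP on geometries from B3LYP-D3(BJ)/def2-SVP in the gas phase. Temperature 298.15 K; zero-point and thermal terms from a frequency calculation at B3LYP-D3(BJ)/def2-SVP.

The first reaction's barrier in kcal/mol: electronic energy 72.2; with zero-point energy 73.5; enthalpy 71.7; free energy (harmonic, 1 atm) 80.6; free energy (low modes after Grimme, 1 M) 78.6.

The barrier of the second reaction, kind by kind, in kcal/mol: 72.1 (electronic energy), 72.1 (with zero-point energy), 71.5 (enthalpy), 84.8 (free energy, harmonic, 1 atm), 82.9 (free energy, low modes after Grimme, 1 M).

At 298.15 K a move of the standard state from 1 atm to 1 M takes 1.9 kcal/mol (RT ln 24.46) off both free-energy barriers: two molecules become one saddle point in each reaction. Apart from the standard state, the last step moves the first reaction's barrier by -0.1 and the second's by 0.0 kcal/mol: the low modes' treatment after Grimme.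

In electronic energy the two barriers lie within 1.0 kcal/mol of each other; in free energy (low modes after Grimme, 1 M) the second reaction's is the higher by 4.3 kcal/mol. Zero-point energy gives +1.3, the step to enthalpy -1.2, the step to free energy -4.4 and the last step -0.1 kcal/mol to the first reaction's barrier less the second's: in sum -4.4 kcal/mol, from +0.1 kcal/mol in electronic energy to -4.3 kcal/mol in free energy (low modes after Grimme, 1 M); a plus raises the first reaction's barrier against the second's. No other step moves the gap as far as the step to free energy does; in 42 of every 100 pairs of this kind (a hydrogen at the changing bonds in one reaction alone; both from two molecules to one) chosen as this one is, computed alike, in which one step leads at all, the same step leads; what the step to free energy gives, zero-point energy takes back in part. Going from enthalpy to free energy (harmonic, 1 atm) moves the second reaction's barrier by +13.3 and the first reaction's by +8.9 kcal/mol: the second reaction's step is the higher by 4.4 kcal/mol. Of the first reaction's step of +8.9 kcal/mol from enthalpy to free energy (harmonic, 1 atm), translation gives +8.4, rotation +0.9, the vibrations -0.4 kcal/mol. The second reaction's step from enthalpy to free energy (harmonic, 1 atm), +13.3 kcal/mol, by its parts: +10.7 from translation, +5.8 from rotation, -3.2 kcal/mol from vibrations. From the motion of whole molecules (translation and rotation) come 7.2 kcal/mol between the two steps, and 2.8 kcal/mol of that is taken back by the vibrations; in 82 of 100 pairs of this kind in which this step leads the larger of the two differences comes from the motion of whole molecules. In 67 of 100 pairs of this kind the zero-point step is the lower where a hydrogen is among the atoms whose bonds form or break; in this pair it is the other way round; here every pair of the kind is counted, whichever step leads, and only the two zero-point steps are compared.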